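In the reaction `C[CH:6]=[C:9]=O.CC(C)[CH:8]=[O:2]>>CC(C)[C@H:8]1[C@H:6](C)[C:9](=O)[O:2]1`, what has to happen to C6-C8, C9-O2, C6-C9 and C8-O2, and what margin belongs to the barrier of this step?

The step drawn here, read from left to right, is a [2+2] cycloaddition of a ketene with a carbonyl compound to a beta-lactone.

C6-C8 and C9-O2 are the two bonds that have to be made. Neither exists in the reactants: C6 and C8 sit in different molecules, and C9 and O2 do too. C6-C9 and C8-O2 exist already as double bonds, and each drops to a single bond. No atom leaves, and every atom of the two reactants ends up in the one product.

The ketene `C[CH:6]=[C:9]=O` supplies C6 and C9. C6 bears one hydrogen and a methyl group and is joined to C9 by a double bond. C9 bears no hydrogen: its two double bonds go to C6 and to an oxygen that carries no label. That oxygen takes no part in the bond changes and remains on C9.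

The aldehyde `CC(C)[CH:8]=[O:2]` supplies C8 and O2. C8 bears one hydrogen and an isopropyl group and is joined to O2 by a double bond. O2 has no other neighbour.

The new bonds join the two molecules at both ends: C6 of the ketene goes to C8 of the aldehyde, a new carbon-carbon bond, and C9 of the ketene goes to O2 of the aldehyde, a new carbon-oxygen bond.

The product `CC(C)[C@H:8]1[C@H:6](C)[C:9](=O)[O:2]1` has a new ring of four atoms, made up of C6, C8, O2 and C9. O2 is now the ring oxygen between C8 and C9, and C9 is the carbonyl carbon of the lactone. C6, with its hydrogen and methyl group, and C8, with its hydrogen and isopropyl group, are both drawn as stereocentres.

Counted from the separated molecules; in this class two molecules meet at the saddle point; all at B3LYP-D3(BJ)/def2-SVP, geometries and harmonic frequencies too, as ideal gases at 298.15 K and 1 atm each. The Gibbs free energy of activation is the electronic barrier plus the changes in zero-point energy and thermal enthalpy, plus the entropy term, which is minus the temperature times the change in entropy. A correction of +13.7 kcal/mol leads from 18.9 kcal/mol in electronic energy to 32.6 kcal/mol in free energy. The entropy term alone comes to +12.7 kcal/mol: at the saddle point two molecules move as one unit, and free motion has turned into vibration. Over 380 counted reactions of the class: a median of +14.2 kcal/mol, +13.6 kcal/mol to +15.1 kcal/mol for four in five; here it lies inside that range. Adding 14.2 kcal/mol to the electronic barrier of each of these reactions gave the one in free energy to within 0.9 kcal/mol in at least four cases in five: the margin to keep. This reaction's own sum, 33.1 kcal/mol, misses the computed 32.6 kcal/mol by 0.5 kcal/mol: inside the margin.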